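The 1,3-dioxolan-2-yl member: `C[c:1]1[n:9][n:8](-c2cccc(C3OCCO3)c2)[c:5](=O)[o:7]1>>C[C:1]#[N+:9][N-:8]c1cccc(C2OCCO2)c1.O=[C:5]=[O:7]`

The bromo member: `C[c:1]1[n:9][n:8](-c2cccc(Br)c2)[c:5](=O)[o:7]1>>C[C:1]#[N+:9][N-:8]c1cccc(Br)c1.O=[C:5]=[O:7]`

Read from left to right, both reactions drawn here are of one class: each is a loss of carbon dioxide from a 1,3,4-oxadiazol-2(3H)-one to a nitrile imine.

The single change between the two structures is one substituent on the benzene ring: the 1,3-dioxolan-2-yl member bears a 1,3-dioxolan-2-yl group, a saturated five-membered ring with two oxygen atoms, at the position where the bromo member bears a bromine atom. Everything else in the two drawings is the same. Each reactant is built on a five-membered ring of two carbon atoms, two nitrogen atoms and one oxygen atom. Going round that ring, C1 carries a methyl group and is bonded to N9 and O7; N9 is bonded to N8; N8 carries the substituted benzene ring and is bonded to C5; and C5, a carbonyl carbon, is bonded to O7. In both reactions two ring bonds break, C1-O7 and N8-C5, and no bond forms between atoms that were unbonded. C5-O7 rises to a double bond, and C1-N9 is drawn as a triple bond in the product. The substituent stands on the ring carbon meta to the carbon bonded to N8. That position is neither a reacting atom nor next to one: the substituent is further off. The products are carbon dioxide, made up of C5, O7 and the carbonyl oxygen, and in each member a nitrile imine, in which C1 keeps its methyl group and is joined to N9, which bears a formal positive charge, while N8 bears a formal negative charge and keeps the substituted benzene ring.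

Which barrier is the lower is said only for gaps over 1.0 kcal/mol; for either member a barrier is the height above the reactant at its lowest located minimum; each structure is optimised at B3LYP-D3(BJ)/def2-SVP, and the harmonic frequencies are computed on it at the same level; the barriers are given at B3LYP-D3(BJ)/def2-SVP, in the gas phase, all of them; 298.15 K and 1 atm, ideal gas, are the conditions of the free energies.

The 1,3-dioxolan-2-yl member's barrier stands at 53.8 kcal/mol and the bromo member's at 53.7 kcal/mol in electronic energy; at 0.1 kcal/mol apart the two are too close to call.

The 1,3-dioxolan-2-yl member comes to a barrier of 49.7 kcal/mol in free energy, the bromo member to one of 47.9 kcal/mol, a gap of 1.8 kcal/mol with the bromo member as the lower.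

With the change of the kind of energy the 1,3-dioxolan-2-yl member's barrier moves by -4.1 kcal/mol and the bromo member's by -5.8 kcal/mol; taken as the bromo member's barrier less the 1,3-dioxolan-2-yl member's, the gap is -0.1 kcal/mol in electronic energy and -1.8 kcal/mol in free energy, a move of 1.7 kcal/mol.

Among 86 counted pairs that 41 reactions of the class form, a barrier's move has a median size of 5.6 kcal/mol, a gap's move one of 0.5 kcal/mol, and eight of ten gaps move by no more than 1.2 kcal/mol; where the gap is called in electronic energy, in 29 pairs, the order holds in free energy in 28, turns in none and is too close to call in 1; this pair is one of those counted.

If a further pair of this class is in question, take the gap in electronic energy as the estimate of the gap in free energy, usually to within 1.2 kcal/mol; the barriers themselves move at least twice as far: 5.6 kcal/mol in the median against 0.5 kcal/mol; none of these numbers says how accurate the harmonic treatment is.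

The gap of this pair moves by 1.7 kcal/mol, which lies beyond the 1.2 kcal/mol that covers eight cases of ten; too close to call in electronic energy, the pair's order is called in free energy: the bromo member has the lower barrier.

How often such an estimate holds was counted on some computed cases of the class; for further cases it may hold less often.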